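What is the barrier of the step `CO[C:3]([O:8][CH2:2][C:1](C(C)C)=[CH2:6])=[S:9]>>CO[C:3](=[O:8])[S:9][CH2:6][C:1](C(C)C)=[CH2:2]`, and what margin belongs on a further step of its class?

The ring of atoms in which the bonds change has, at the saddle point, six members, O8, C2, C1, C6, S9 and C3, in a chair. As drawn, from left to right, this step is a concerted [3,3] rearrangement of an O-allylic thiono compound to the S-allylic thiolo compound.

The reactant `[CH2:6]=[C:1]([CH2:2][O:8][C:3](=[S:9])OC)C(C)C` has C3 at its centre, and C3 carries a methoxy group, a double bond to S9 and a single bond to O8. S9 is bonded to C3 alone. O8 links C3 to the methylene carbon C2, which bears two hydrogens. C2 is joined to C1, and C1 carries an isopropyl group and a double bond to C6, a terminal methylene carbon with two hydrogens of its own.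

O8-C2 breaks. The new bond in the product `[CH2:2]=[C:1]([CH2:6][S:9][C:3](=[O:8])OC)C(C)C` is S9-C6, and S9 now bears the methylene carbon C6. In the unit of S9, C3 and O8, C3-O8 rises to a double bond and S9-C3 drops to a single bond, and C3 is now a carbonyl carbon. In the carbon chain, C2-C1 rises to a double bond and C1-C6 drops to a single bond, and C2 is now the terminal methylene carbon.

In this class one molecule passes through the saddle point; its barriers here are measured from the reactant at its lowest located minimum, at B3LYP-D3(BJ)/def2-SVP, on that level's own geometries and harmonic frequencies, the gas ideal at 1 atm, 298.15 K. To the electronic barrier are added the changes in zero-point energy and thermal enthalpy and the entropy term, which is minus the temperature times the change in entropy. For this step the calculation gives 26.0 kcal/mol in electronic energy and 25.0 kcal/mol in free energy: its correction is -1.0 kcal/mol. Four in five of 236 counted steps of the class show a correction from -1.6 kcal/mol to -0.1 kcal/mol, median -0.9 kcal/mol; this step's correction lies inside that range. To estimate a further step of this class, take 0.9 kcal/mol off its electronic barrier and expect to be within 0.8 kcal/mol, as for at least four in five counted steps. What the median correction gives here, 25.1 kcal/mol, misses the computed 25.0 kcal/mol by 0.1 kcal/mol: inside the margin.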